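Which bonds does the step `CC(C)O[CH2:6][C:3](=O)[N:4]=[N+:5]=[N-:8]>>CC(C)O[CH2:6][N:4]=[C:3]=O.[N:5]#[N:8]` make, and which does it lose?

The left side holds one molecule, the acyl azide `CC(C)O[CH2:6][C:3](=O)[N:4]=[N+:5]=[N-:8]`. Its carbonyl carbon C3 is bonded to the methylene carbon C6 and to N4. C6 carries two hydrogens and the ether oxygen of an isopropoxy group. N4 opens the azide chain N4, N5, N8, with a positive formal charge on N5 and a negative formal charge on N8.

The step drawn here, read from left to right, is a Curtius rearrangement.

The right side holds two molecules: the isocyanate `CC(C)O[CH2:6][N:4]=[C:3]=O` and dinitrogen `[N:5]#[N:8]`. One bond is new, C6-N4: C6 passes from C3 to N4 and brings its isopropoxy group with it. Two bonds are gone, C6-C3 and N4-N5. N4 now stands between C6 and C3. C3-N4 rises to a double bond, and C3 ends with a double bond to N4 and a double bond to oxygen as its only bonds. N5 and N8 leave as one molecule: N5-N8, drawn double on the left, is triple in dinitrogen. Neither product carries a formal charge.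

The two levels differ in how the energy is computed, not in the structures: the geometries are those of B3LYP-D3(BJ)/def2-SVP; reaction energies are differences between the separate, relaxed molecules of the two sides; the comparison is of electronic energies in the gas phase.

This step's reaction energy reads -50.2 kcal/mol at B3LYP/def2-SVP and -47.6 kcal/mol at B3LYP-D3(BJ)/def2-SVP: the reaction energy shifts by +2.6 kcal/mol.

Among the 224 steps counted for this class, the median shift is +3.2 kcal/mol, with eight of ten between +2.4 kcal/mol and +3.8 kcal/mol; this step is among those counted and lies inside that span.

On a further step of the class, its reaction energy at B3LYP/def2-SVP plus 3.2 kcal/mol stands for the one at B3LYP-D3(BJ)/def2-SVP, allowing 0.8 kcal/mol, as far as that span reaches from the median; what the margin covers is the shift's spread among the counted steps, not the error of either level.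

Worked on this step, -50.2 kcal/mol plus 3.2 kcal/mol makes -47.0 kcal/mol; the value computed at B3LYP-D3(BJ)/def2-SVP is -47.6 kcal/mol, a gap of 0.6 kcal/mol, inside the margin. With the geometries unchanged, a better level, ωB97M-V/def2-TZVP, gives this step a reaction energy of -57.1 kcal/mol.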